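Note to self on this step. In `COC(=O)[c:9]1c(=O)o[cH:4][cH:7][cH:5]1` the ester group sits on C9, and the lactone carbonyl carbon is also bonded to C9, so two carbonyl groups hang directly on that one ring carbon. C4, at the far end of the carbon stretch, carries one hydrogen and is bonded to the ring oxygen. C5 and C7 each carry one hydrogen and lie between C9 and C4. The ring has six atoms: C9, the lactone carbon, the ring oxygen, C4, C7 and C5. As drawn, C9-C5 and C7-C4 are double bonds with the single bond C5-C7 between them. In `CS[C:6](C)=[CH2:1]` C6 carries the methylthio group and a methyl group, while C1 is the methylene end of the one double bond, C1-C6.

So there are two ring ends, C9 and C4, and two alkene ends, C1 and C6. Which end meets which? The product `COC(=O)[C@:9]12C(=O)O[C@H:4]([CH:7]=[CH:5]1)[C@@:6](C)(SC)[CH2:1]2` settles the pairing: the methylene end C1 sits on the ester-bearing C9, and C6, with its sulfur, sits on C4, next to the ring oxygen. C9-C1 forms and C4-C6 forms. Going round the atoms, C5-C7 rises to a double bond, C9-C5 drops to a single bond, C7-C4 drops to a single bond and C1-C6 drops to a single bond. No bond to hydrogen changes, the lactone stays whole and nothing leaves. The product is bicyclic, with C9 and C4 as bridgeheads and three two-atom links between them: the lactone carbon with the ring oxygen, C5 with C7, and C1 with C6. The six carbons C9, C5, C7, C4, C6 and C1 make a six-membered ring as drawn.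

Energies are electronic, at B3LYP-D3(BJ)/def2-SVP; the barrier is counted from the complex of the two partners; each number in a solvent rests on single points at the gas-phase geometries and is set against the gas phase; 0.5 kcal/mol or less counts as about the same.

The calculation finds a barrier of 27.3 kcal/mol in the gas phase for this step.

With the conductor-like model, acetonitrile lowers the barrier by 0.4 kcal/mol; toluene lowers it by 0.2 kcal/mol: both count as about the same as in the gas phase.

With SMD, acetonitrile lowers the barrier by 0.8 kcal/mol; toluene lowers it by 0.3 kcal/mol: the second counts as about the same as in the gas phase.

For each solvent the two continuum models, the conductor-like one and SMD, give barriers within 0.5 kcal/mol of each other.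

By charge is meant the IAO charge.

The labelled atoms are C9, C5, C7 and C4 of the ring and C1 and C6 of the other molecule, and at them C9-C1 and C4-C6 form, C5-C7 rises to a double bond, and C9-C5, C7-C4 and C1-C6 each drop to a single bond.

The labelled atoms bear 0.13 e less charge, whatever its sign, at the transition state than at the reactant end of the path.

Of every 100 steps computed alike whose labelled atoms bear over 0.10 e less charge, signs aside, at the transition state, acetonitrile in the conductor-like model lowers the barrier in 30, leaves it about the same in 35 and raises it in 35: this step is one of the 35 with about the same barrier; in SMD acetonitrile lowers this step's barrier.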